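`CC[CH:6]=[N+:7]=[N-:9].CC[C:8]#[C:1]C`

Notes to self: one swap only. The ethyl group on C8 becomes a methylthio group, and nothing else in the pair differs. Both members start from `CCC=[N+]=[N-]`. Its partner is `CC#CCC` in the ethyl member and `CC#CSC` in the methylthio member. Drawn with labels, the ethyl member is `CC[CH:6]=[N+:7]=[N-:9].CC[C:8]#[C:1]C>>CC[C@@H:6]1[N:7]=[N:9][C:1](C)=[C:8]1CC` and the methylthio member is `CC[CH:6]=[N+:7]=[N-:9].CS[C:8]#[C:1]C>>CC[C@H:6]1[N:7]=[N:9][C:1](C)=[C:8]1SC`.

Reading the drawings: C6 bonds to C8, N9 bonds to C1, and a ring of five atoms closes through C6, N7, N9, C1 and C8. C6 keeps its ethyl group and C1 keeps its methyl group in both members. The swapped group therefore stands right on a reacting atom: C8 gains a bond, C6-C8. In the methylthio member, a sulfur atom is now attached to C8 where the ethyl member has a carbon.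

What does that swap do to the barrier? Does it touch only the new bond at C8, or N9-C1 at the other alkyne carbon as well? Where does charge end up?

For the energies, unless something else is named, an energy here is an electronic energy at ωB97M-V/def2-TZVP on geometries from B3LYP-D3(BJ)/def2-SVP in the gas phase and a barrier is counted from the separated molecules. On that footing, going from the ethyl member to the methylthio member lowers the barrier in electronic energy above the separated molecules at ωB97M-V/def2-TZVP//B3LYP-D3(BJ)/def2-SVP in the gas phase by 3.9 kcal/mol, from 17.1 kcal/mol to 13.2 kcal/mol.

Now the two transition states. For bonds and charges, the bond orders are of Wiberg's kind, in the IAO basis and the charges are IAO charges, at B3LYP-D3(BJ)/def2-SVP. As for their position on the path, the transition state is early in both members. How far have C6-C8 and N9-C1 come in each member, and how evenly do they change? And what charge sits on the atoms they join? Comparing the two structures, the two members are about the same in the mean share of their change in bond order that the two forming bonds have made, the charge on C6, the charge on N9, the charge on C1 and the synchronicity, all at the transition state.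

The atom still open is C8, the one carrying the swapped group. In the calculation, the charge on C8 at the transition state of the ethyl member, -0.10 e, is more positive than that at the transition state of the methylthio member, -0.26 e.

Where does the step end? Each product has a five-membered ring with a double bond between C1 and C8 and another between N7 and N9, and the swapped group stays on C8. For the two products, the reaction energy in electronic energy between the separate, relaxed molecules of the two sides at ωB97M-V/def2-TZVP//B3LYP-D3(BJ)/def2-SVP in the gas phase for the methylthio member, -60.4 kcal/mol, is lower than that for the ethyl member, -58.8 kcal/mol.

One last pair of barriers, from the method behind the geometries: the barrier in electronic energy above the separated molecules at B3LYP-D3(BJ)/def2-SVP in the gas phase for the methylthio member, 9.7 kcal/mol, is lower than that for the ethyl member, 13.7 kcal/mol.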